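`Fc1ccc(-c2ccc[n:5]c2)cc1.C[C:7](=[O:4])[O:3][OH:9]`

Of N5-O9, H9-O4, O9-H9 and O9-O3, which have to be made and which have to be broken in `Fc1ccc(-c2ccc[n:5]c2)cc1.C[C:7](=[O:4])[O:3][OH:9]>>Fc1ccc(-c2ccc[n+:5]([O-:9])c2)cc1.C[C:7]([OH:4])=[O:3]`?

The step drawn here, read from left to right, is an oxidation of a pyridine at nitrogen to its N-oxide by a peracid.

What is the nitrogen partner? It is a pyridine ring joined by a single bond to a phenyl ring. The ring nitrogen N5 has two ring carbons as neighbours and bears no hydrogen. The phenyl ring stands on a pyridine carbon meta to N5, and it carries fluorine para to that link.

What is the oxygen partner? It is peracetic acid. C7 carries a methyl group, a double bond to O4 and a single bond to O3. O3 has a second single bond, to O9, and O9 bears H9.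

Which bonds are lost, and which are new? O9 holds only two bonds in the acid, and both go: O9-O3 breaks and O9-H9 breaks. N5-O9 forms, and H9-O4 forms. O3 and O4 both stand on C7, so the hydrogen taken from O9 ends on an oxygen of the same acid. At C7, C7-O4 drops to a single bond and O3-C7 rises to a double bond.

What is new in the products? N5 now has O9 as a third neighbour and carries a formal positive charge, while O9 carries a formal negative charge. The other product is acetic acid, with the former H9 on O4 and O3 as its carbonyl oxygen.

Measured from the separated molecules, the two barriers share one level, B3LYP-D3(BJ)/def2-SVP, which also gave geometries and harmonic frequencies; each gas counts as ideal, 1 atm, 298.15 K; in this class two molecules meet at the saddle point. Zero-point energy, thermal enthalpy and entropy all change on the way up; the first two changes, and minus the temperature times the third, make the electronic barrier a free energy of activation. In electronic energy the barrier is 12.1 kcal/mol, in free energy 22.5 kcal/mol: this step's correction comes to +10.4 kcal/mol. Two molecules become one unit at the saddle point, so free motion turns into vibration: the entropy term alone comes to +10.5 kcal/mol. Four in five of 58 counted steps of the class show a correction from +9.7 kcal/mol to +12.4 kcal/mol, median +10.2 kcal/mol; this step's correction lies inside that range. A margin of 2.2 kcal/mol around the electronic barrier plus 10.2 kcal/mol took in at least four in five of these steps: keep it for a further step. For this step the sum is 22.3 kcal/mol, the computed barrier 22.5 kcal/mol: a gap of 0.2 kcal/mol, inside the margin.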